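In `CC(C)[C:4]([CH:3]=[CH2:6])=[O:2].C1[CH:7]=[CH:8]1>>CC(C)[C:4]1=[CH:3][CH2:6][C@H:7]2C[C@H:8]2[O:2]1`, an isopropyl group sits on the carbonyl carbon C4, which also carries the vinyl unit made of C3 and the methylene end C6. The first molecule, `[CH2:6]=[CH:3][C:4](=[O:2])C(C)C`, is thus isopropyl vinyl ketone, with O2 as its carbonyl oxygen. The second molecule, `[CH:8]1=[CH:7]C1`, is cyclopropene: C7 and C8 are joined by a double bond, each bears one hydrogen, and a methylene carbon links them in a three-membered ring. As drawn, from left to right, this step is a hetero-Diels-Alder reaction of a heterodiene with an alkene. The heterodiene is the chain O2, C4, C3, C6, and the alkene is the C7-C8 double bond. Two bonds form: C6-C7 joins the methylene end of the heterodiene to one alkene carbon, and O2-C8 joins the oxygen to the other. C4-O2 drops to a single bond, C3-C4 rises to a double bond, C6-C3 drops to a single bond, and C7-C8 drops to a single bond. The product, `CC(C)[C:4]1=[CH:3][CH2:6][C@H:7]2C[C@H:8]2[O:2]1`, contains a new six-membered ring with O2 as its one oxygen atom. In that ring C6 is a methylene carbon, C7 bears C6, and C8 bears O2. The two barriers told here count from the separated molecules; in this class two molecules meet at the saddle point; all at B3LYP-D3(BJ)/def2-SVP, geometries and harmonic frequencies too, as ideal gases at 298.15 K and 1 atm each. The path computed for this step runs through the exo saddle point, though the endo one is lower in energy. Zero-point energy, thermal enthalpy and entropy all change on the way up; the first two changes, and minus the temperature times the third, make the electronic barrier a free energy of activation. The electronic barrier of this step, 10.2 kcal/mol, becomes 24.1 kcal/mol in free energy: the correction amounts to +13.9 kcal/mol. At the saddle point the two partners travel and tumble as one body; the free motion that is lost shows in the entropy term, +13.3 kcal/mol by itself. Among 153 steps of this class the correction runs from +13.8 kcal/mol to +15.5 kcal/mol in four cases of five, with +14.6 kcal/mol as its median; the step told here lies inside that range. An estimate for a further step of the class: its electronic barrier and 14.6 kcal/mol on top, give or take 0.9 kcal/mol; at least four counted steps in five bear that out. Here: 24.8 kcal/mol by the sum, 24.1 kcal/mol by the calculation: 0.7 kcal/mol apart, inside the margin.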